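`[CH2:4]=[CH:6][CH:9]=[CH2:2].C[N:7]=[O:1]>>C[N:7]1[CH2:4][CH:6]=[CH:9][CH2:2][O:1]1`

`Br/[CH:2]=[CH:9]/[CH:6]=[CH2:4].C[N:7]=[O:1]>>C[N:7]1[CH2:4][CH:6]=[CH:9][C@@H:2](Br)[O:1]1`

Taken from left to right as drawn, the one reaction is a hetero-Diels-Alder reaction of a diene with a heterodienophile and so is the other.

The hydrogen member and the bromo member share one left-hand partner, a molecule in which N7, bearing a methyl group, is double-bonded to O1. The other left-hand partner, in each member, is a chain of four carbons, C4, C6, C9 and C2, with double bonds between C4 and C6 and between C9 and C2. The right-hand side of each member is a single molecule, a six-membered ring of N7, C4, C6, C9, C2 and O1. C4-N7 forms and C2-O1 forms. C6-C9 rises to a double bond, while C4-C6, C9-C2 and N7-O1 each drop to a single bond. No connection between atoms is gone. The one changed group is on C2, at the chain end on the left-hand side and on the ring carbon bonded to O1 on the right-hand side, an atom whose bonds change: the bromo member has a bromine atom there, the hydrogen member a hydrogen atom.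

Two reaction energies within 1.0 kcal/mol of each other are too close to call; otherwise the more negative one is named as the lower; reactants and products keep the structures optimised at B3LYP-D3(BJ)/def2-SVP, where their harmonic frequencies are computed as well; for both members the reaction energy is taken between the separate, relaxed molecules of the two sides, right-hand side less left-hand side; the level B3LYP-D3(BJ)/def2-SVP and the gas phase are common to the four reaction energies; free energy is meant at 298.15 K, with each molecule as an ideal gas at 1 atm; two molecules end as one in both reactions: translation and rotation are given up for vibration, a loss of entropy that the free energy counts and the electronic energy does not.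

In electronic energy the hydrogen member shows a reaction energy of -36.1 kcal/mol, the bromo member one of -41.0 kcal/mol; the two differ by 4.9 kcal/mol, with the bromo member the lower.

Taken in free energy, the reaction energy is -17.4 kcal/mol in the hydrogen member's case and -21.8 kcal/mol in the bromo member's; the difference comes to 4.4 kcal/mol, and the lower value belongs to the bromo member.

Subtracting the hydrogen member's reaction energy from the bromo member's gives the energy of a formal exchange: the bromo member's reaction forwards, the hydrogen member's backwards.

From electronic energy to free energy, +18.7 kcal/mol is the shift of the hydrogen member's reaction energy and +19.2 kcal/mol that of the bromo member's; that takes the difference from -4.9 kcal/mol to -4.4 kcal/mol: a change of 0.5 kcal/mol.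

For this class the count runs over 479 pairs, which draw on 470 reactions: by size, reaction energies shift by 18.9 kcal/mol in the median and differences change by 0.3 kcal/mol; eight in ten differences change by no more than 0.7 kcal/mol; a lower member is named in electronic energy in 337 pairs; in free energy that member stays lower in 317, gives way in none, and the call is too close in 20; this pair was itself counted.

Given a further pair from this class, the difference in electronic energy is kept as the estimate in free energy, with 0.7 kcal/mol either way covering eight cases out of ten; in 317 of the 337 ranked pairs the lower member stays the same; single reaction energies are shifted at least twice as much, 18.9 kcal/mol against 0.3 kcal/mol in the median; the counts compare one setting with the other and give no verdict on the harmonic treatment.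

The rule, applied to this pair, misses by 0.5 kcal/mol, within the 0.7 kcal/mol allowed; the ranking is the same both times: the bromo member lies lower in electronic energy and in free energy.

How often such an estimate holds was counted on some computed cases of the class; for further cases it may hold less often.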